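The question is how high the barrier of this step stands and from where it is counted. In `Cl[c:5]1o[cH:1][cH:6][cH:2]1.FC[CH:8]=[O:7]>>FC[C@H:8]1[C@@:5]2(Cl)O[C@H:1]([CH:6]=[CH:2]2)[O:7]1`, a chlorine atom sits on C5, next to the ring oxygen, and a fluoromethyl group sits on the carbonyl carbon C8. The ring oxygen also joins C1, which carries a hydrogen. Two bonds form, C5-C8 and C1-O7. C8-O7 drops to a single bond, C2-C6 rises to a double bond, and C5-C2 and C6-C1 each drop to a single bond. The reacting atoms form a ring of six atoms in the exo transition state.

As drawn, from left to right, this step is a hetero-Diels-Alder reaction of a diene with a heterodienophile.

The forecaster reasoned that the ring would have to give up its aromatic stabilization and that a strong carbonyl double bond would be consumed. It expected the two new single bonds to return less energy than in the all-carbon case. The forecaster thought the fluoromethyl group should make C8 more electrophilic, while the chlorine on C5 should dampen the ring's nucleophilic character. The forecaster expected a step harder than an ordinary addition of a diene to an alkene, and it expected a reaction energy on the downhill side.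

The setting, unless another is named: electronic energy, ωB97M-V/def2-TZVP//B3LYP-D3(BJ)/def2-SVP, the gas phase, with a barrier measured from the separated molecules. The calculation gives a 23.3 kcal/mol barrier at ωB97M-V/def2-TZVP//B3LYP-D3(BJ)/def2-SVP in the gas phase, in electronic energy, above the separated molecules. On the height of this saddle point, the blind forecast of 27.0 kcal/mol for the barrier in electronic energy above the separated molecules at ωB97M-V/def2-TZVP//B3LYP-D3(BJ)/def2-SVP in the gas phase was 3.7 kcal/mol too high.

Zero-point energy enters next, with a 25.3 kcal/mol barrier at ωB97M-V/def2-TZVP//B3LYP-D3(BJ)/def2-SVP in the gas phase, in electronic energy with zero-point energy, above the separated molecules. Enthalpy gives a 24.2 kcal/mol barrier at ωB97M-V/def2-TZVP//B3LYP-D3(BJ)/def2-SVP in the gas phase, in enthalpy, above the separated molecules. Free energy with harmonic modes comes out as a 38.9 kcal/mol barrier at ωB97M-V/def2-TZVP//B3LYP-D3(BJ)/def2-SVP in the gas phase, in free energy (harmonic, 1 atm), above the separated molecules. The treatment of low modes after Grimme gives a 38.9 kcal/mol barrier at ωB97M-V/def2-TZVP//B3LYP-D3(BJ)/def2-SVP in the gas phase, in free energy (low modes after Grimme, 1 atm), above the separated molecules. A standard state names the reference concentration or pressure at which each species is taken, and for a dissolved species that reference is a fixed concentration in moles per litre. On that footing, the same free energy stands at a 37.0 kcal/mol barrier at ωB97M-V/def2-TZVP//B3LYP-D3(BJ)/def2-SVP in the gas phase, in free energy (low modes after Grimme, 1 M), above the separated molecules.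

The separated molecules are one possible zero, and the complex that the two partners form is the other. From that complex, the calculation finds a 27.4 kcal/mol barrier at ωB97M-V/def2-TZVP//B3LYP-D3(BJ)/def2-SVP in the gas phase, in electronic energy, above the complex of the two partners. The free energy with Grimme's low modes, counted from the same complex, appears as a 30.8 kcal/mol barrier at ωB97M-V/def2-TZVP//B3LYP-D3(BJ)/def2-SVP in the gas phase, in free energy (low modes after Grimme, 1 atm), above the complex of the two partners.

What remains is where the step leads. The step shows a 7.3 kcal/mol reaction energy at B3LYP-D3(BJ)/def2-SVP in the gas phase, in electronic energy, between the minima at the two ends of the path. It also has a 1.4 kcal/mol reaction energy at ωB97M-V/def2-TZVP//B3LYP-D3(BJ)/def2-SVP in the gas phase, in electronic energy, between the minima at the two ends of the path. It further has a -2.7 kcal/mol reaction energy at ωB97M-V/def2-TZVP//B3LYP-D3(BJ)/def2-SVP in the gas phase, in electronic energy, between the separate, relaxed molecules of the two sides. The blind forecast of -7.0 kcal/mol for the reaction energy in electronic energy between the separate, relaxed molecules of the two sides at ωB97M-V/def2-TZVP//B3LYP-D3(BJ)/def2-SVP in the gas phase was 4.3 kcal/mol too low.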